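Notes to self on the rearrangement of `[CH2:4]=[CH:9][O:7][CH2:8]/[CH:2]=[CH:1]\CCC` to `C=C[C@@H](CC=O)CCC`. What the forecaster could see: the two structures, the bonds that change, the chair ring of six reacting atoms, and the question asked. What it could not see: any energy, any length, any bond order from the calculation.

Reading the structures myself. The reacting atoms are C4, C9, O7, C8, C2 and C1. The bond C4-C1 forms and the bond O7-C8 breaks. C9-O7 rises to a double bond, and so does C8-C2. C4-C9 drops to a single bond, and so does C2-C1. The propyl group stands on C1, which becomes the stereocentre of the product. The vinyl ether end carries only hydrogens.

Now the forecast. The forecaster reasoned that the propyl group on C1 and the cis alkene should each add something to the barrier of the unsubstituted parent. The forecaster thought that the vinyl ether part would bring no electronic acceleration, since it saw neither donor nor acceptor groups there. It therefore expected a barrier somewhat above its figure for the parent. On geometry, the forecaster pictured an open ring in which the carbon-oxygen bond would be stretched while the new carbon-carbon contact would still be long. The forecaster argued that a long forming bond, a breaking bond stretched only in part and an exothermic change from ether to aldehyde should put the transition state before the midpoint, and it guessed early.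

On to the calculation, geometry before energy. The starting ether has O7-C8 at 1.42 Å at the reactant end of the path. The saddle point shows O7-C8 at 1.94 Å at the transition state. The forecast of 1.90 Å for O7-C8 was 0.04 Å too short, which counts as a hit. The other bond of the pair to check is the new carbon-carbon one, and the optimised structure has C4-C1 at 2.38 Å. On this distance, the forecast of 2.22 Å for C4-C1 was 0.16 Å too short. For reference, the aldehyde has C4-C1 at 1.55 Å at the product end of the path.

Next question: how far has each bond come at the saddle point? A convention for this: the bond orders are of Wiberg's kind, in the IAO basis and the charges are IAO charges, at B3LYP-D3(BJ)/def2-SVP. The computed values are a bond order of 0.29 for C4-C1 at the transition state and a bond order of 0.42 for O7-C8. As shares of the whole change, C4-C1 stands at 30% of its change in bond order, and O7-C8 stands at 55% of its change in bond order. On average the two forming and breaking bonds stand at 43% of their change in bond order. Where that places the saddle point on the path: the blind forecast that the transition state would be early does not hold: this is a central transition state.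

Last, how high is the climb? A note on conventions: unless something else is named, an energy here is an electronic energy at M06-2X/def2-TZVP on geometries from B3LYP-D3(BJ)/def2-SVP in the gas phase, and a barrier is counted from the minimum at the reactant end of the path. Between the two ends the calculation finds a reaction energy of -11.9 kcal/mol in electronic energy between the minima at the two ends of the path at M06-2X/def2-TZVP//B3LYP-D3(BJ)/def2-SVP in the gas phase. The climb comes out as a barrier of 33.0 kcal/mol in electronic energy above the minimum at the reactant end of the path at M06-2X/def2-TZVP//B3LYP-D3(BJ)/def2-SVP in the gas phase. The blind forecast of 31.5 kcal/mol for the barrier in electronic energy above the minimum at the reactant end of the path at M06-2X/def2-TZVP//B3LYP-D3(BJ)/def2-SVP in the gas phase was 1.5 kcal/mol too low, which counts as a hit.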